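`COC(=O)[N:8]=[N+:5]=[N-:9].CN(C)C(=O)[CH:4]=[CH2:1]`

Two bonds have to be made, N8-C4 and N9-C1. C4-C1 drops to a single bond, and N8-N5 drops to a single bond. The reaction as drawn is `COC(=O)[N:8]=[N+:5]=[N-:9].CN(C)C(=O)[CH:4]=[CH2:1]>>COC(=O)[N:8]1[N:5]=[N:9][CH2:1][C@H:4]1C(=O)N(C)C`. The step drawn here, read from left to right, is a 1,3-dipolar cycloaddition of an azide to an alkene.

Read the left side atom by atom. In the azide, N8 carries the methoxycarbonyl group and is joined by a double bond to N5, which bears a formal positive charge. N5 is joined in turn to N9, the terminal nitrogen, which bears a formal negative charge. In the alkene, C4 carries the dimethylamide group and one hydrogen, and C1 is a methylene end.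

On the right side the same atoms stand in a ring: N8 is bonded to C4, C4 to C1, C1 to N9, N9 to N5 and N5 to N8. The ring has five members. The methoxycarbonyl group stays on N8 and the dimethylamide group stays on C4, so these two substituted ring atoms are neighbours. C4 is a stereocentre in the product, drawn with one definite configuration.

Throughout, energies are given in electronic energy at B3LYP-D3(BJ)/def2-SVP in the gas phase and a barrier is counted from the complex of the two partners, unless something else is named. In the same way, by bond order is meant the Wiberg bond order in the IAO basis.

How far apart are N8 and C4, and N9 and C1, at the opening of the stretch in which the bonds change? The point at 1% of the stretch of the path in which the bonds change has an electronic energy at B3LYP-D3(BJ)/def2-SVP in the gas phase of 10.9 kcal/mol above the complex of the two partners, with 2.56 Å for N8-C4 (bond order 0.05), 2.59 Å for N9-C1 (0.06).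

Where does the transition state lie on this stretch? 46% of the stretch of the path in which the bonds change lies before the transition state.

How far have N8-C4 and N9-C1 come there in bond order, taken as a pair? At the transition state the two forming bonds stand, on average, at 37% of their change in bond order; under 40% counts as early and over 60% as late, so it is early; the per cent of the stretch measures something else, the place on the way.

How high is that saddle point? In the calculation the climb comes out as a barrier of 20.6 kcal/mol above the complex of the two partners, in electronic energy at B3LYP-D3(BJ)/def2-SVP in the gas phase, and beside it stands a barrier of 24.2 kcal/mol above the complex of the two partners, in electronic energy at ωB97M-V/def2-TZVP//B3LYP-D3(BJ)/def2-SVP in the gas phase.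

The path runs in one stage.

What do N8-C4 and N9-C1 measure at a point on the far side of the saddle? The point at 73% of the stretch of the path in which the bonds change has an electronic energy at B3LYP-D3(BJ)/def2-SVP in the gas phase of 11.3 kcal/mol above the complex of the two partners, with 1.94 Å for N8-C4 (bond order 0.61), 1.69 Å for N9-C1 (0.80).

At 73% of that stretch the path is not yet at its end: the energy there lies 30.2 kcal/mol above the minimum at the product end of the path. The calculation finds a reaction energy of -18.9 kcal/mol between the minima at the two ends of the path, in electronic energy at B3LYP-D3(BJ)/def2-SVP in the gas phase.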